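How high is the barrier in this one step? I write the reaction down: `c1(C)cc([c:7]c(OC[CH:5]=[CH2:3])c1O)[C@]1(CCCC1(C)C)C>>Oc1c2OC[CH:5][CH2:3][c:7]2c([C@]2(C)C(C)(CCC2)C)cc1C`. This is a six-membered ring closure by an aryl radical onto an allyl group. Now I read the structures. C7 is the radical carbon of the benzene ring. One ring neighbour of C7 carries the trimethylcyclopentyl group. The other ring neighbour carries the allyl oxygen. From that oxygen, a methylene group leads to C5, and C5 is double-bonded to the terminal carbon C3. I list the changes. C3-C7 forms. C3-C5 turns into a single bond. Nothing breaks as drawn. In the product, C5 is the radical carbon. Two questions come next. How near must C3 stand to C7 at the transition state? How far has C3-C5 stretched there? I need a reference for the double bond, so I write that down now. I take C3-C5 measuring 1.32 Å in the path's first minimum. Next comes the saddle point, and I note C3-C7 at 2.26 Å at the saddle, alongside C3-C5 measuring 1.35 Å at the saddle. For the finished ring I note C3-C7 at 1.52 Å at the path's product end, alongside C3-C5 measuring 1.49 Å in the path's last minimum. The geometry is settled, so I move on to the energy. From here on, the scale is gas-phase electronic energy, from the minimum at the start of the path. The neural network potential OrbMol v2 provided both energies and geometries. Back to my opening question: this ring closure has a barrier that comes to 9.8 kcal/mol. One question remains: what about the product side? I write down a reaction energy that comes to -27.3 kcal/mol from start to end of the path. The barrier is that of a single starting conformer. The potential imitates ωB97M-V with def2-TZVPD.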